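`C[N:2](C)[CH:4](C)C.N[C:8](O)=[O:5]`

The ring of four reacting atoms at the saddle point, N2, C4, O5 and C8, belongs to the step `C[N:2](C)[CH:4](C)C.N[C:8](O)=[O:5]>>C[N:2](C)[C@:8](N)(O)[O:5][CH:4](C)C`. In the amine `C[CH:4](C)[N:2](C)C`, N2 carries two methyl groups and the isopropyl carbon C4. In carbamic acid, `N[C:8](=[O:5])O`, C8 carries an amino group, a hydroxyl group and the doubly bonded O5. Reading across the drawing, N2-C8 forms, C4-O5 forms, C4-N2 breaks, and C8-O5 drops to a single bond. In the product `C[CH:4](C)[O:5][C@@:8](N)(O)[N:2](C)C`, C8 bears four single bonds: to N2, to O5, to the amino nitrogen and to the hydroxyl oxygen, while the isopropyl group now sits on O5. The saddle point and the minima on both sides were optimised at B3LYP-D3(BJ)/def2-SVP in the gas phase, and every other level here is a single point on those geometries. How high does the saddle point stand at each level? How far apart do the numbers lie, and what does the dispersion term contribute? For the energies, barriers are counted from the separated molecules; unless something else is named they are given in electronic energy, in the gas phase, at B3LYP-D3(BJ)/def2-SVP. The geometry's own level gives the step a 69.4 kcal/mol barrier in electronic energy above the separated molecules at B3LYP-D3(BJ)/def2-SVP in the gas phase. The first single point on these structures gives a 77.3 kcal/mol barrier in electronic energy above the separated molecules at B3LYP/def2-SVP//B3LYP-D3(BJ)/def2-SVP in the gas phase. The second gives a 76.6 kcal/mol barrier in electronic energy above the separated molecules at M06-2X/def2-TZVP//B3LYP-D3(BJ)/def2-SVP in the gas phase. The third gives a 74.1 kcal/mol barrier in electronic energy above the separated molecules at ωB97M-V/def2-TZVP//B3LYP-D3(BJ)/def2-SVP in the gas phase. Now the differences, beginning with the dispersion term: at B3LYP-D3(BJ)/def2-SVP, in electronic energy, the D3(BJ) dispersion term lowers the barrier, counted from the separated molecules, by 7.9 kcal/mol. For the next single point, set against B3LYP-D3(BJ)/def2-SVP, M06-2X/def2-TZVP//B3LYP-D3(BJ)/def2-SVP raises the barrier, counted from the separated molecules, by 7.2 kcal/mol, both in electronic energy in the gas phase. For the remaining one, set against B3LYP-D3(BJ)/def2-SVP, ωB97M-V/def2-TZVP//B3LYP-D3(BJ)/def2-SVP raises the barrier, counted from the separated molecules, by 4.8 kcal/mol, both in electronic energy in the gas phase.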